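The drawn structure `O=[C:8]1[CH:7]=[C:5](C2OCCO2)[C@H:1]1Cl` is a four-membered ring of C8, C7, C5 and C1. C8 is the carbonyl carbon. C7 carries one hydrogen and is joined by a double bond to C5. C5 bears a dioxolanyl group, a five-membered ring with two oxygens, attached through the carbon between those oxygens. C1 is bonded to C8 and C5 and bears the chlorine and one hydrogen. On the E-alkene path the ring is written `O=[C:8]1[CH:7]=[C:5](C2OCCO2)[C@@H:1]1Cl`, with the same connections and the opposite configuration at C1. The two drawings are mirror images, and either enantiomer can take either path.

Both paths open this ring, and the bond changes are the same on each. C8-C1 breaks. C8-C7 rises to a double bond, C5-C1 rises to a double bond, and C7-C5 drops to a single bond. The open chain then carries a ketene at C8 and C7 and a chlorinated alkene at C5 and C1. The two paths go by the name of that alkene: the Z-alkene path ends at `O=C=C/C(=C/Cl)C1OCCO1`, and the E-alkene path ends at `O=C=C/C(=C\Cl)C1OCCO1`.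

The forecaster reasoned that the two paths would differ in the way C1 turns as C8-C1 breaks. It reasoned that the chlorine would turn inward toward the ketene end on the E-alkene path. It reasoned that the same atom would turn outward on the Z-alkene path. The forecaster argued that chlorine would act as a lone-pair donor that prefers outward rotation. Turned inward, its filled orbitals should run into the electron-rich region of the breaking bond. Turned outward, its lone pair should stabilise the transition state through the vacant orbital developing at the termini. The forecaster judged that the dioxolanyl group on C5 would add a small penalty on the outward path. The forecaster expected that the Z-alkene path would have the lower barrier, and it guessed a size for the gap.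

Energies are given in electronic energy at ωB97M-V/def2-TZVP//B3LYP-D3(BJ)/def2-SVP in the gas phase, unless something else is named, and a barrier is counted from the reactant at its lowest located minimum. The blind forecast that the Z-alkene path would have the lower barrier holds: the barrier in electronic energy above the reactant at its lowest located minimum at ωB97M-V/def2-TZVP//B3LYP-D3(BJ)/def2-SVP in the gas phase on the E-alkene path, 34.3 kcal/mol, is higher than that on the Z-alkene path, 25.5 kcal/mol. On the separation of the two paths, the blind forecast of 5.0 kcal/mol for the gap by which the Z-alkene path would lie below the other, both barriers taken in electronic energy above the reactant at its lowest located minimum at ωB97M-V/def2-TZVP//B3LYP-D3(BJ)/def2-SVP in the gas phase, came out 3.8 kcal/mol too small. In the calculation, the Z-alkene path is favoured over the E-alkene path, of the paths computed, and the barrier in electronic energy above the reactant at its lowest located minimum at ωB97M-V/def2-TZVP//B3LYP-D3(BJ)/def2-SVP in the gas phase of the E-alkene path lies 8.8 kcal/mol above that of the Z-alkene path.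

What sets the two saddle points apart? Charges are IAO charges and bond orders are Wiberg bond orders in the IAO basis, at B3LYP-D3(BJ)/def2-SVP. Turning to the breaking bond, C8-C1 at the E-alkene transition state, 2.15 Å, is longer than that bond at the Z-alkene transition state, 2.09 Å. Along each reaction coordinate, the transition state is central in both paths. At the chlorine-bearing carbon, the charge on C1 at the Z-alkene transition state, -0.24 e, and that at the E-alkene transition state, -0.25 e, are about the same. The carbonyl carbon shows 0.39 e on C8 at the Z-alkene transition state and 0.41 e on C8 at the E-alkene transition state.

Beyond the saddle points stand the two open chains, and for these the reaction energy in electronic energy between the separate, relaxed molecules of the two sides at ωB97M-V/def2-TZVP//B3LYP-D3(BJ)/def2-SVP in the gas phase on the Z-alkene path, -4.1 kcal/mol, is higher than that on the E-alkene path, -6.0 kcal/mol. The optimised geometries come with electronic energies of their own, and there the barrier in electronic energy above the reactant at its lowest located minimum at B3LYP-D3(BJ)/def2-SVP in the gas phase on the E-alkene path, 32.5 kcal/mol, is higher than that on the Z-alkene path, 23.1 kcal/mol.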